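`C[CH:5]=[C:7]=N.O=[CH:2][OH:4]`

Read the groups off the drawing: a methyl group and a hydrogen sit on C5, a doubly bonded nitrogen sits on its neighbour C7, and a carbonyl oxygen, a hydrogen and the hydroxyl oxygen O4 sit on C2: `C[CH:5]=[C:7]=N.O=[CH:2][OH:4]>>[H]/N=[C:7](\[CH:2]=O)[CH:5](C)[OH:4]`. In this step, as in every member of its class, a carbon-carbon bond forms, a carbon-oxygen bond forms, a carbon-oxygen bond breaks and a carbon-carbon double bond becomes a single bond; the members are steps that start from two molecules, all from a public data set and recomputed here. For the class it counts which bonds change and which of them share an atom, nothing else in the molecules; no member has more than 10 non-hydrogen atoms. What are you looking at on the left? That is a ketenimine: C5 and C7 share a double bond, C7 shares a second double bond with a nitrogen, and that nitrogen carries a hydrogen. Its partner is formic acid, in which C2 and O4 are joined by a single bond. Which bonds change, then? In this step C7-C2 forms, C5-O4 forms, C2-O4 breaks, and C5-C7 drops to a single bond. What shape do the reacting atoms take at the saddle point? C2, O4, C5 and C7 form a ring of four atoms there. And what is new in the product? C7 now bears a formyl group built on C2, and it stands as the carbon of an imine; C5 now bears the hydroxyl group beside its methyl group and its hydrogen. On geometries from B3LYP-D3(BJ)/def2-SVP throughout: electronic energies in the gas phase, with barriers from the separated molecules. This step's barrier is 65.8 kcal/mol at M06-2X/def2-TZVP and 62.3 kcal/mol at ωB97M-V/def2-TZVP: it moves by -3.5 kcal/mol. The 179 steps of its class computed alike show -2.8 kcal/mol in the median for that change, eight of ten between -4.1 kcal/mol and -1.7 kcal/mol: this step lies inside that span. For a next step of this class computed alike: add the class's median to the barrier at M06-2X/def2-TZVP and allow for 1.3 kcal/mol: in eight of ten or more of these steps the sum lay that near the barrier at ωB97M-V/def2-TZVP. 3.5 kcal/mol is this step's miss with nothing added, 0.7 kcal/mol its miss with the median added (65.8 kcal/mol gives 63.0 kcal/mol, against 62.3 kcal/mol at ωB97M-V/def2-TZVP); the second is within the allowance. This step is one of the 179 steps counted.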